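`[H]/N=[CH:6]/[C:8](C)(C)/[N:1]=[CH:4]/C`

Question: how high is the barrier for the shift of the imine carbon C6 from C8 to N1 in `[H]/N=C/C(C)(C)/N=C/C`, and how does the number differ among the levels applied to this one saddle point?

Answer. Start with the groups around the reacting atoms in `[H]/N=[CH:6]/[C:8](C)(C)/[N:1]=[CH:4]/C`. C8 is a quaternary carbon. It carries two methyl groups, the imine carbon C6 and the nitrogen N1. C6 is doubly bonded to a nitrogen that bears a hydrogen. N1 is doubly bonded to C4, and C4 carries a methyl group. In the product `[H]/N=[CH:6]/[N+:1](=[CH:4]\C)[C-:8](C)C` the carbon C6 sits on N1. So C6-N1 forms and C8-C6 breaks, while C8 stays attached to N1 and keeps its two methyl groups. As drawn, N1 now has a formal positive charge and C8 a formal negative charge, whereas the reactant is drawn with no formal charges at all. The migrating group moves between two atoms that are directly bonded to each other.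

Two things are open. How high is the saddle point above the reactant minimum? By how much does that height differ among the levels used?

A convention comes before any energy: energies are given in electronic energy at B3LYP-D3(BJ)/def2-SVP in the gas phase, unless something else is named, and a barrier is counted from the minimum at the reactant end of the path. The saddle point and the minima on both sides were optimised at B3LYP-D3(BJ)/def2-SVP, and every other level is a single point on those structures.

For the whole set of levels, with the saddle point and the minima on both sides kept as optimised at B3LYP-D3(BJ)/def2-SVP, the barrier in electronic energy above the minimum at the reactant end of the path in the gas phase comes to 51.5 kcal/mol at B3LYP-D3(BJ)/def2-SVP, 51.1 kcal/mol at B3LYP/def2-SVP, 55.8 kcal/mol at M06-2X/def2-TZVP and 59.2 kcal/mol at ωB97M-V/def2-TZVP.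

Now the shifts against the level of the geometries, taken one by one. On the dispersion term, at B3LYP-D3(BJ)/def2-SVP, in electronic energy, the D3(BJ) dispersion term moves the barrier, counted from the minimum at the reactant end of the path, by 0.4 kcal/mol, which counts as about the same. For the next level in the list, going from B3LYP-D3(BJ)/def2-SVP to M06-2X/def2-TZVP//B3LYP-D3(BJ)/def2-SVP, in electronic energy in the gas phase, raises the barrier, counted from the minimum at the reactant end of the path, by 4.3 kcal/mol. For the remaining one, going from B3LYP-D3(BJ)/def2-SVP to ωB97M-V/def2-TZVP//B3LYP-D3(BJ)/def2-SVP, in electronic energy in the gas phase, raises the barrier, counted from the minimum at the reactant end of the path, by 7.7 kcal/mol.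

What does the charge-separated product cost? The optimised end points yield a reaction energy in electronic energy between the minima at the two ends of the path at B3LYP-D3(BJ)/def2-SVP in the gas phase that comes to 37.0 kcal/mol. Leaving out the dispersion term, the calculation finds a reaction energy in electronic energy between the minima at the two ends of the path at B3LYP/def2-SVP//B3LYP-D3(BJ)/def2-SVP in the gas phase that comes to 37.0 kcal/mol. The third level has a reaction energy in electronic energy between the minima at the two ends of the path at M06-2X/def2-TZVP//B3LYP-D3(BJ)/def2-SVP in the gas phase that comes to 43.1 kcal/mol. The fourth level returns a reaction energy in electronic energy between the minima at the two ends of the path at ωB97M-V/def2-TZVP//B3LYP-D3(BJ)/def2-SVP in the gas phase that comes to 46.5 kcal/mol.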